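`O=[S@:7]1[CH2:3][C:5](c2ccccc2F)=[CH:8][CH2:2][O:1]1`

The bonds to be broken are C3-S7 and C2-O1, in the reaction as drawn: `O=[S@:7]1[CH2:3][C:5](c2ccccc2F)=[CH:8][CH2:2][O:1]1>>O=[S:7]=[O:1].Fc1ccccc1[C:5](=[CH2:3])[CH:8]=[CH2:2]`.

The step drawn here, read from left to right, is a retro-hetero-Diels-Alder loss of sulfur dioxide from a sultine to a diene.

What is the reactant? It is a ring of six atoms, running S7, C3, C5, C8, C2, O1 and closing on S7. S7 is a stereocentre as drawn, and it bears a doubly bonded oxygen outside the ring alongside its ring neighbours C3 and O1. C3 and C2 are methylene carbons. C5 and C8 share the double bond of the ring; C5 carries the ortho-fluorophenyl group, and C8 carries one hydrogen.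

Which bonds are made? No two atoms that stand apart in the reactant become bonded. C3-C5 rises to a double bond, C8-C2 rises to a double bond, C5-C8 drops to a single bond, and O1-S7 rises to a double bond.

What is new in the products? The ring is gone and two molecules stand apart: sulfur dioxide, with S7 now bearing two doubly bonded oxygens, one of them O1, and the open diene, with C3 and C2 as its methylene ends.

One level throughout, B3LYP-D3(BJ)/def2-SVP, gas phase, geometries and harmonic frequencies included; in this class one molecule passes through the saddle point; each barrier is taken from the reactant at its lowest located minimum. The transition state computed for this step is the exo one; the endo one lies lower in energy. No vibration is ever at rest; what all of them keep at absolute zero is the zero-point energy, and its change enters the barrier. In electronic energy the barrier is 21.8 kcal/mol, with zero-point energy 20.1 kcal/mol: this step's correction comes to -1.7 kcal/mol. Four in five of 324 counted steps of the class show a correction from -1.9 kcal/mol to -1.5 kcal/mol, median -1.7 kcal/mol; this step's correction lies inside that range. With only the electronic barrier of a further step in hand: take off 1.7 kcal/mol, keep 0.2 kcal/mol as margin; at least four of five counted steps lay inside. On this step the rule predicts 20.1 kcal/mol, the calculation finds 20.1 kcal/mol, 0.0 kcal/mol away, inside the margin.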